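How much does the barrier of this step depend on the level of theory: `C/[N+:1]([CH2-:8])=[CH:9]/[C:3](C)=O.C1CC1[CH:6]=[CH2:5]>>C[N:1]1[CH2:8][C@@H:6](C2CC2)[CH2:5][C@@H:9]1[C:3](C)=O`?

Let us start with the bonds. Two have to be made, C9-C5 and C8-C6, and C5-C6 and N1-C9 each drop to a single bond. No bond is drawn as breaking. C8 is the methylene end on N1, and C9 is the carbon that carries the carbonyl group. On the alkene, C6 bears the cyclopropyl group and C5 is the bare methylene end. The new bonds join C8 to the substituted carbon and C9 to the unsubstituted one, so a five-membered ring closes through N1, C8, C6, C5 and C9. The step drawn here, read from left to right, is a 1,3-dipolar cycloaddition of an azomethine ylide to an alkene.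

Now to your question. The structures were all optimised at B3LYP-D3(BJ)/def2-SVP in gas phase: the saddle point, an endo transition state with the carbonyl group s-cis to the N1-C9 bond, and the minima on both sides. Every other level is a single point on those geometries. What does each of those levels do to the barrier, which way does each shift go, and how far? And what are the barriers and reaction energies themselves?

What follows is electronic energy at B3LYP-D3(BJ)/def2-SVP in the gas phase, with each barrier counted from the separated molecules, wherever nothing else is named.

Begin with the level that keeps the basis set of the geometry's own level. Going from B3LYP-D3(BJ)/def2-SVP to B3LYP/def2-SVP//B3LYP-D3(BJ)/def2-SVP, in electronic energy in the gas phase, raises the barrier, counted from the separated molecules, by 9.9 kcal/mol.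

Next comes a level with another functional and another basis set. Going from B3LYP-D3(BJ)/def2-SVP to PBE0-D3(BJ)/def2-TZVP//B3LYP-D3(BJ)/def2-SVP, in electronic energy in the gas phase, raises the barrier, counted from the separated molecules, by 1.3 kcal/mol.

The third level again has a functional and a basis set of its own. Going from B3LYP-D3(BJ)/def2-SVP to ωB97X-D/6-311+G(d,p)//B3LYP-D3(BJ)/def2-SVP, in electronic energy in the gas phase, raises the barrier, counted from the separated molecules, by 3.3 kcal/mol.

Now the barriers themselves, in the same order, with the geometry's own level in front. Keeping the structures of the saddle point and of the minima on both sides as B3LYP-D3(BJ)/def2-SVP gave them, the barrier in electronic energy above the separated molecules in the gas phase is 3.4 kcal/mol at B3LYP-D3(BJ)/def2-SVP, 13.3 kcal/mol at B3LYP/def2-SVP, 4.7 kcal/mol at PBE0-D3(BJ)/def2-TZVP and 6.7 kcal/mol at ωB97X-D/6-311+G(d,p).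

The reaction energies remain, in that order too. For the whole step, from the two starting molecules to the ring, the geometry's own level gives a -50.2 kcal/mol reaction energy between the separate, relaxed molecules of the two sides, in electronic energy at B3LYP-D3(BJ)/def2-SVP in the gas phase. Next stands a -42.2 kcal/mol reaction energy between the separate, relaxed molecules of the two sides, in electronic energy at B3LYP/def2-SVP//B3LYP-D3(BJ)/def2-SVP in the gas phase. After it comes a -54.8 kcal/mol reaction energy between the separate, relaxed molecules of the two sides, in electronic energy at PBE0-D3(BJ)/def2-TZVP//B3LYP-D3(BJ)/def2-SVP in the gas phase. The fourth entry is a -57.2 kcal/mol reaction energy between the separate, relaxed molecules of the two sides, in electronic energy at ωB97X-D/6-311+G(d,p)//B3LYP-D3(BJ)/def2-SVP in the gas phase.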